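On sight of the two structures the forecaster reasoned that the ring would not close evenly, and that one new bond should run well ahead of the other. As drawn, from left to right, this step is a [2+2] cycloaddition of two ketenes to a cyclobutane-1,3-dione. Partner A is `C[CH:8]=[C:1]=O`, which bears C1 and C8, and partner B is `C[C:4](F)=[C:6]=O`, which bears C4 and C6. As a bench chemist reads the drawings, C8 carries a methyl group and a hydrogen, while C4 carries a methyl group and a fluorine. C1 and C6 each carry an oxygen. The product is a four-membered ring with two carbonyl groups. The bonds that must form are C8-C6 and C1-C4.

The forecaster expected the methyl group on C8 to make that carbon the better nucleophilic end of the pair. It reasoned that the fluorine on C4 would make C6 the more electrophilic of the two central carbons. First contact should therefore be C8 to C6, and that bond should be well formed at the saddle point. The forecaster reasoned that the fluorine would weaken C4 as a nucleophile. C1-C4 should then trail far behind, and ring closure should finish after the saddle point. The forecaster expected both molecules to pay a price for twisting. Fluorine should help at C6, and the methyl group on C4 should work against the second bond. The forecaster concluded that the transition state would be central overall.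

Now to the optimised structure, taking the bond to C6 to begin with. The calculation finds a C8-C6 distance of 1.61 Å at the transition state. The forecast of 1.85 Å for C8-C6 is 0.24 Å longer than the calculated value. For the other new bond the same structure has a C1-C4 distance of 2.53 Å. The forecast of 2.65 Å for C1-C4 is 0.12 Å longer than the calculated value and counts as a hit. The closed ring ends up with a C8-C6 distance of 1.54 Å at the product end of the path and a C1-C4 distance of 1.56 Å.

Distances alone tell a chemist only part of what is going on, so bonding comes next. For this, the charges are IAO charges and the bond orders are of Wiberg's kind, in the IAO basis, at B3LYP-D3(BJ)/def2-SVP. The two new bonds show a bond order of 0.78 for C8-C6 at the transition state and a bond order of 0.18 for C1-C4. The two bonds inside the starting molecules show a bond order of 1.14 for C8-C1 and a bond order of 1.36 for C4-C6. C8-C6 has made 84% of its change in bond order, while C1-C4 has made 20% of its change in bond order. The two forming bonds have made 52% of their change in bond order on average, and the computed structure has a synchronicity of 0.39 at the transition state. The blind forecast that the transition state would be central holds: the saddle point is central.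

Charge moves between the molecules as well. Partner A has given up 0.42 e of charge at the transition state, and partner B has taken up 0.42 e of charge at the transition state. On the atoms of the first new bond, the calculation has C8 with a charge of -0.35 e at the reactant end of the path and C8 with a charge of -0.19 e at the transition state. Its partner atom goes from C6 with a charge of 0.37 e at the reactant end of the path to C6 with a charge of 0.26 e at the transition state.

That leaves the question any chemist planning this step would ask: what does it cost? The level is ωB97M-V/def2-TZVP//B3LYP-D3(BJ)/def2-SVP in the gas phase and the energies are given in electronic energy, unless something else is named; a barrier is counted from the separated molecules. The step as a whole comes with a reaction energy of -38.8 kcal/mol in electronic energy between the separate, relaxed molecules of the two sides at ωB97M-V/def2-TZVP//B3LYP-D3(BJ)/def2-SVP in the gas phase. To reach the saddle point, the calculation gives a 6.3 kcal/mol barrier in electronic energy above the separated molecules at ωB97M-V/def2-TZVP//B3LYP-D3(BJ)/def2-SVP in the gas phase. The blind forecast of 29.0 kcal/mol for the barrier in electronic energy above the separated molecules at ωB97M-V/def2-TZVP//B3LYP-D3(BJ)/def2-SVP in the gas phase lies 22.7 kcal/mol over the calculated value.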